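`C[C:5](=[O:7])[N:9](O)[C:1]#N`

As drawn, a methyl group sits on the carbonyl carbon C5 and a hydroxyl group on the neighbouring nitrogen N9: `C[C:5](=[O:7])[N:9](O)[C:1]#N>>C/[C:5]([O:7][C:1]#N)=[N:9]\O`. In this step, as in every member of its class, a carbon-oxygen bond forms, a carbon-nitrogen bond breaks, a carbon-nitrogen single bond becomes a double bond and a carbon-oxygen double bond becomes a single bond; the members are steps that start from one molecule, all from two public data sets and recomputed here. The class takes in which changing bonds share an atom and leaves out all else in a structure; in size the members go up to 10 non-hydrogen atoms. The reactant is a neutral amide of acetic acid, and no formal charges are drawn on either side. N9 is bonded to three atoms: the acyl carbon C5, the oxygen of the hydroxyl group, and C1, the carbon of a cyano group. C5 holds the methyl group, N9 and the doubly bonded O7. C1 has two neighbours, N9 and the nitrogen to which it is triply bonded. O7 and C1 share no bond in the reactant; the shortest path between them runs through C5 and N9. The O7-C1 bond forms and the N9-C1 bond breaks. C5-N9 rises to a double bond, and C5-O7 drops to a single bond. At the saddle point the reacting atoms C1, O7, C5 and N9 form a ring of four atoms. In the product, C5 bears the methyl group, singly bonded O7 and doubly bonded N9; O7 carries the cyano group, and N9 has C5 and the hydroxyl group as its neighbours. Electronic energies in the gas phase, barriers from the minimum at the reactant end of the path; both levels on geometries from B3LYP-D3(BJ)/def2-SVP. From B3LYP/def2-SVP to B3LYP-D3(BJ)/def2-SVP this step's barrier goes from 52.2 kcal/mol to 52.8 kcal/mol: by +0.6 kcal/mol. The 122 steps of its class computed alike show +0.3 kcal/mol in the median for that change, eight of ten between -0.5 kcal/mol and +1.0 kcal/mol: this step lies inside that span. A small median move, +0.3 kcal/mol: the allowance is what to mind; what carries over to a next step computed alike is the barrier at B3LYP/def2-SVP plus the class's median, with an allowance of 0.8 kcal/mol, as an estimate of the barrier at B3LYP-D3(BJ)/def2-SVP: the sum lay that near in eight of ten or more of the steps counted. With nothing added this step's barriers at B3LYP/def2-SVP and at B3LYP-D3(BJ)/def2-SVP lie 0.6 kcal/mol apart; adding the median gives 52.5 kcal/mol and leaves 0.3 kcal/mol: within the allowance. This step is itself among the 122 steps counted.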